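Look with me at what sits on the reacting atoms. Take the bromo member, the diene `[CH2:9]=[CH:2]/[CH:4]=[CH:8]/Br` with its partner `CC(=O)/[CH:5]=[CH:7]/Cl`. On the partner, C5 carries the acetyl group and C7 carries a chlorine. On the diene, C9 is a bare methylene end, and at the other end C8 carries the bromine. What has to happen? Write the whole change out and you get `Br/[CH:8]=[CH:4]/[CH:2]=[CH2:9].CC(=O)/[CH:5]=[CH:7]/Cl>>CC(=O)[C@@H:5]1[C@H:8](Br)[CH:4]=[CH:2][CH2:9][C@H:7]1Cl`. Two bonds form, C9-C7 and C8-C5. C7-C5 drops to a single bond, C9-C2 and C4-C8 drop to single bonds as well, and C2-C4 rises to a double bond. In all six members the reacting atoms form a ring of six atoms at the transition state.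

What differs? One thing: the group on C8. Besides the bromo member you have the trifluoromethyl member `[CH2:9]=[CH:2]/[CH:4]=[CH:8]/C(F)(F)F`, the cyano member `[CH2:9]=[CH:2]/[CH:4]=[CH:8]/C#N`, the methyl member `[CH2:9]=[CH:2]/[CH:4]=[CH:8]/C`, the chloro member `[CH2:9]=[CH:2]/[CH:4]=[CH:8]/Cl` and the fluoro member `[CH2:9]=[CH:2]/[CH:4]=[CH:8]/F`. Where does that group sit? Directly on a reacting atom, and C8 is the carbon that bonds to C5. So in the product the varied group and the acetyl group stand on neighbouring ring carbons. You can sort the members by the atom that joins the group to C8: a halogen in the bromo, chloro and fluoro members, a carbon in the trifluoromethyl, cyano and methyl members.

What might you guess from the structures alone? From the structures, the forecaster reasoned that the partner would draw electrons out of the diene. It reasoned that anything feeding the diene should lower the barrier, and that anything draining it should raise it. It also expected that size at the new C8-C5 contact would cost something. The methyl member should sit lowest, as the one true donor and a small group. The fluoro member should come next, since its lone pairs would give density back and its size would be small. Chloro should lie above fluoro and bromo above chloro, with weaker giving back and growing size. The cyano member should come above those, with strong withdrawal and a slim shape. The forecaster expected that the trifluoromethyl member would stand highest of all, paying for both withdrawal and size.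

Now the barriers. The level is ωB97M-V/def2-TZVP//B3LYP-D3(BJ)/def2-SVP in the gas phase and the energies are given in electronic energy, unless something else is named; a barrier is counted from the separated molecules. The blind forecast that the barriers would rise in the order the methyl member, the fluoro member, the chloro member, the bromo member, the cyano member and the trifluoromethyl member stays open: the calculation does not settle it: in rising order of the barrier in electronic energy above the separated molecules at ωB97M-V/def2-TZVP//B3LYP-D3(BJ)/def2-SVP in the gas phase: the fluoro member, 16.2 kcal/mol, and the bromo member, 16.6 kcal/mol, and the chloro member, 16.6 kcal/mol, and the methyl member, 16.7 kcal/mol, and the cyano member, 16.8 kcal/mol, and the trifluoromethyl member, 17.0 kcal/mol, about the same. Across the six, that amounts to a range of 0.8 kcal/mol between the lowest and the highest value of the barrier in electronic energy above the separated molecules at ωB97M-V/def2-TZVP//B3LYP-D3(BJ)/def2-SVP in the gas phase in the series.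

Which other quantity changes from member to member? Try the reaction energy. For the bromo member the calculation arrives at a reaction energy for the bromo member of -47.5 kcal/mol in electronic energy between the separate, relaxed molecules of the two sides at ωB97M-V/def2-TZVP//B3LYP-D3(BJ)/def2-SVP in the gas phase. Next to it stands a reaction energy for the methyl member of -44.6 kcal/mol in electronic energy between the separate, relaxed molecules of the two sides at ωB97M-V/def2-TZVP//B3LYP-D3(BJ)/def2-SVP in the gas phase. Then you can read off a reaction energy for the cyano member of -42.7 kcal/mol in electronic energy between the separate, relaxed molecules of the two sides at ωB97M-V/def2-TZVP//B3LYP-D3(BJ)/def2-SVP in the gas phase.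

Now we turn to the bonds and the charges: charges are IAO charges and bond orders are Wiberg bond orders in the IAO basis, at B3LYP-D3(BJ)/def2-SVP. The transition state is early in all six members. How far has each new bond come? C9-C7 stands at 47% of its change in bond order at the transition state of the methyl member, and C8-C5 stands at 22% of its change in bond order. Compare the next case: C9-C7 stands at 45% of its change in bond order at the transition state of the trifluoromethyl member, and C8-C5 stands at 26% of its change in bond order. Put one halogen beside them: C9-C7 stands at 44% of its change in bond order at the transition state of the fluoro member, and C8-C5 stands at 24% of its change in bond order.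

Last comes the charge on the carbon that carries the group. In rising order of the charge on C8 at the transition state: the bromo member, -0.19 e, and the trifluoromethyl member, -0.18 e, and the cyano member, -0.17 e, about the same; the chloro member, -0.13 e; the methyl member, -0.08 e; the fluoro member, 0.17 e. At C5 you find -0.22 e on C5 at the transition state of the fluoro member and -0.18 e on C5 at the transition state of the cyano member.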